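How much of the new ring bond has to exist by the time this molecule stands at the top of its barrier? On the board we have `C[C:6]#[N+:2][C-:5](c1cccc(Cl)c1)[CH:7]=[CH2:9]>>C[C:6]1=[N:2][C:5](c2cccc(Cl)c2)=[CH:7][CH2:9]1`. The step drawn here, read from left to right, is a 1,5-electrocyclisation of a C-vinyl nitrile ylide.

Let us read the drawing slowly. C5 carries the formal negative charge, the chlorine-bearing phenyl ring and the vinyl group. N2 carries the formal positive charge and is bonded to both C5 and C6, and C6 bears a methyl group. One bond forms, C6-C9, and it closes a five-membered ring of C6, N2, C5, C7 and C9. C7-C9 drops to a single bond, C5-C7 rises to a double bond, and C6-N2 goes from triple to double as drawn. How far has each of these come at the top, and what do the two carbons that must meet carry in charge?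

We need our terms: by bond order is meant the Wiberg bond order in the IAO basis, by charge the IAO charge, at B3LYP-D3(BJ)/def2-SVP. For the two carbons that must meet, we see C6 with a charge of 0.01 e at the reactant end of the path and C6 with a charge of 0.08 e at the transition state. At the other end of the new bond, we see C9 with a charge of -0.31 e at the reactant end of the path and C9 with a charge of -0.32 e at the transition state.

Now the transition state. The optimised structure shows C6-C9 measuring 2.42 Å, and the path closes with C6-C9 measuring 1.51 Å at the product end of the path. In bond order we read a C6-C9 bond order of 0.31 at the transition state, and C6-C9 has covered 24% of the way to its product bond order. What of the rest of the ring? The transition state has a C5-C7 bond order of 1.29 and a C7-C9 bond order of 1.60. The two bonds to N2 come with a C6-N2 bond order of 1.95 and a C5-N2 bond order of 1.31.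

Where does that place the top of the path? The saddle point is early, and the path runs in one stage.

How high is the climb? We fix the convention: energies are given in free energy (low modes after Grimme, 1 atm) at ωB97M-V/def2-TZVP//B3LYP-D3(BJ)/def2-SVP in the gas phase, unless something else is named, and a barrier is counted from the reactant at its lowest located minimum. The reactant faces a 9.3 kcal/mol barrier in free energy (low modes after Grimme, 1 atm) above the reactant at its lowest located minimum at ωB97M-V/def2-TZVP//B3LYP-D3(BJ)/def2-SVP in the gas phase. And where does the step end? The calculation closes the step with a reaction energy in free energy (low modes after Grimme, 1 atm) between the separate, relaxed molecules of the two sides at ωB97M-V/def2-TZVP//B3LYP-D3(BJ)/def2-SVP in the gas phase that comes to -49.1 kcal/mol.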